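`C/[C:3](=[N:5]\C(F)(F)F)[O:6][c:9]1ccccc1`

What do the two structures of this step show, and what correction belongs to its reaction energy? The reacting atoms carry a phenyl ring on O6, joined through its ring carbon C9, a trifluoromethyl group on N5 and a methyl group on C3, in the reaction `C/[C:3](=[N:5]\C(F)(F)F)[O:6][c:9]1ccccc1>>C[C:3]([N:5](C(F)(F)F)[c:9]1ccccc1)=[O:6]`. As drawn, from left to right, this step is a Chapman rearrangement. The left-hand molecule is an imidate, with C3 double-bonded to N5 and single-bonded to O6. The right-hand molecule is a tertiary amide, with C3 as its carbonyl carbon and N5 carrying both the trifluoromethyl group and the phenyl ring. On the product side one bond is new: C9-N5 forms, between the ring carbon and the nitrogen. One bond is gone: C9-O6 breaks. Around C3 the drawing also rewrites the links to the two heteroatoms: O6-C3 rises to a double bond and C3-N5 drops to a single bond. N5 and O6 are both attached to C3, so the ring carbon C9 exchanges one partner for another atom on the same carbon. A single level serves throughout, B3LYP-D3(BJ)/def2-SVP in the gas phase, for geometries and harmonic frequencies too; throughout this class one molecule becomes another; for both reaction energies the reactant side's energy is taken off the product side's: a difference between the reactant and the product, each at its lowest located minimum. This step's reaction energy: -12.1 kcal/mol in electronic energy, -11.9 kcal/mol with zero-point energy; the correction is +0.2 kcal/mol. With the count of molecules unchanged no vibration is won from free motion or lost to it; each vibration holds zero-point energy even at absolute zero, and the correction comes from how stiff the vibrations are on either side. Whatever the class, over 14,077 computed steps in which one molecule becomes another, the largest with 26 non-hydrogen atoms, the median of the corrections is 0.0 kcal/mol and four in five fall between -0.9 kcal/mol and +1.8 kcal/mol; where no class is known, nothing is added to the electronic reaction energy; keep a margin of 1.8 kcal/mol. Within the class, over 151 counted steps, the correction has its median at +0.6 kcal/mol; +0.3 kcal/mol to +0.8 kcal/mol holds four of five; the step told here stands under that range. The class's rule gives a further step's reaction energy with zero-point energy as its electronic reaction energy plus 0.6 kcal/mol, give or take 0.3 kcal/mol (how far that range reaches from its median); both margins are on the correction between the two kinds of energy, neither on the level's own error. Here the rule by the count of molecules leaves -12.1 kcal/mol as it stands, and the calculation gives -11.9 kcal/mol: a gap of 0.2 kcal/mol, inside that rule's margin of 1.8 kcal/mol. The class's rule on this step: -12.1 kcal/mol plus 0.6 kcal/mol gives -11.5 kcal/mol, 0.4 kcal/mol from the computed -11.9 kcal/mol, outside the class's margin of 0.3 kcal/mol; here the coarser rule comes nearer.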